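A: How high is the barrier for turning this amide over?

B: Look at the molecule first: `[NH:2]([C:1](=[O:4])[c:7]1n(-c2cc3c(cccc3)cc2F)nc(c1)C)[c:5]1[cH:6]cc(/C(N(C)C)=N\[H])s1`.

A: The step is a turn about the carbon-nitrogen bond in an N-aryl amide.

B: That bond joins C1, which carries O4 and C7, to N2, which carries H2 and C5. C7 belongs to a five-membered pyrazole ring, and C5 to a five-membered thiophene ring, bonded there to the sulfur and to C6.

A: The pyrazole holds a methyl group and, on the nitrogen bonded to C7, a fluoronaphthyl group. The thiophene carries an amidine with two methyl groups on one nitrogen, at the carbon on the other side of the sulfur.

B: Both geometries and energies were taken from a neural network potential named OrbMol v2.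

A: Which group stands by O4 at each end?

B: In the starting form C5 stands on the side of O4, and in the final form H2 does.

A: How do the torsions run?

B: In the starting form the torsion O4-C1-N2-H2 is about -175°, at the top of the barrier 73°, in the final form about 0°. At the top of the barrier the dihedral angle O4-C1-N2-C5 comes to -58°; it is about 0° in the starting form and about -165° in the final form.

A: Do we have both ways over the top?

B: Only one of the two paths over the top was followed. At the top of the barrier C5 and H2 straddle the carbonyl plane and lean toward O4.

A: Do the three bonds at N2 stay in one plane?

B: The sum of the three bond angles at N2 moves from 360° through about 340° at the top of the barrier to 359°.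

A: What do the bonds at C1 do?

B: C1-N2 reads 1.45 Å at the top of the barrier, against 1.37 Å in the starting form and 1.37 Å in the final form. C1-C7 moves from 1.49 Å in the starting form to 1.46 Å at the top of the barrier and to 1.49 Å in the final form.

A: Does the thiophene ring stay put?

B: N2-C5 turns as well on the way. The departure from flat about N2-C5 moves from about 5° through about 20° at the top of the barrier to about 55°.

A: The potential stands in for ωB97M-V/def2-TZVPD.

B: And the energies?

A: The zero is the starting form, with gas-phase electronic energy, if nothing else is said.

B: The turn costs a 14.7 kcal/mol barrier in electronic energy.

A: The path started from one starting conformer.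

B: Beside it stands 14.4 kcal/mol as the free energy of activation at 298 K (low modes after Grimme).

A: Is one end the lower?

B: The end minus the start is 0.7 kcal/mol in electronic energy, too little to call one the lower. The free energy of the step at 298 K comes to 1.0 kcal/mol.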